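`C[C@@:9](C(F)F)([CH2:6][CH:7]=[CH2:8])[CH:1]=[CH2:3]`

A: C9 in `C[C@@:9](C(F)F)([CH2:6][CH:7]=[CH2:8])[CH:1]=[CH2:3]` carries four different groups: a methyl group, a difluoromethyl group, an allyl group that starts at C6 and a vinyl group that starts at C1.

B: So C9 is a stereocentre, and both alkene-bearing groups meet there. Which atoms make up the reacting unit?

A: Walk along the carbons from one methylene end to the other: C3, C1, C9, C6, C7, C8. That is a chain of six, with a double bond at each end and C6-C9 as the single bond in the middle.

B: And the methyl and difluoromethyl groups?

A: Both stand on C9, outside the chain. The two fluorine atoms share one carbon, and that carbon is bonded to C9 and to no other atom of the chain.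

B: What does the product look like?

A: It is `C/[C:9](C(F)F)=[CH:1]\[CH2:3][CH2:8][CH:7]=[CH2:6]`, an isomer of the reactant, and neither structure has a formal charge.

B: Read it for me.

A: C3 is bonded to C8, so the two methylene ends of the reactant have joined. C6 is now the methylene end, double-bonded to C7. C9 keeps the methyl and difluoromethyl groups and has a double bond to C1.

B: Then C9 is no stereocentre, and the C9-C1 double bond has a defined geometry.

A: Yes: as drawn, the methyl group and C3 stand on the same side of it.

B: Which bonds are made and broken?

A: One bond forms, C8-C3, and one breaks, C6-C9, while the two double bonds change places along the chain.

B: And the shape at the saddle point?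

A: There the reacting atoms form a ring of six atoms, a chair.

B: How high is that saddle point?

A: Energies are electronic, at B3LYP-D3(BJ)/def2-SVP; the barrier is counted from the minimum at the reactant end of the path; each number in a solvent rests on single points at the gas-phase geometries and is set against the gas phase; 0.5 kcal/mol or less counts as about the same. The calculation finds a barrier of 30.5 kcal/mol in the gas phase for this step.

B: Acetonitrile raises the barrier by 0.3 kcal/mol in the conductor-like model and leaves it unchanged to the tenth of a kcal/mol in SMD: both count as about the same as in the gas phase.

A: Toluene raises the barrier by 0.2 kcal/mol in the conductor-like model and lowers it by 0.3 kcal/mol in SMD: both count as about the same as in the gas phase.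

B: In the conductor-like model the barrier comes out about the same in acetonitrile and in toluene: 0.1 kcal/mol apart.

A: By charge is meant the IAO charge.

B: The labelled atoms are the six carbons of the chain, C3, C1, C9, C6, C7 and C8: at them C8-C3 forms, C6-C9 breaks, C1-C3 and C8-C7 drop to single bonds, and C7-C6 and C9-C1 rise to double bonds.

A: The labelled atoms bear about as much charge, whatever its sign, at the transition state as at the reactant end of the path. In every 100 steps computed alike whose labelled atoms bear about as much charge, signs aside, at the transition state, acetonitrile in the conductor-like model lowers the barrier in 48, raises it in 17 and leaves it about the same in 35: this step belongs to the 35 with about the same barrier; in SMD acetonitrile leaves this step's barrier about the same. On the same geometries the more reliable ωB97M-V/def2-TZVP gives this step a gas-phase barrier of 37.7 kcal/mol.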